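Notes to self on the addition of the aldehyde `CC=O` to `N/C=N\N`, giving `CC(=O)[C@@H](N)NN`. Labelled, the whole thing is `C[CH:7]=O.N/[N:3]=[CH:6]\N>>C[C:7](=O)[C@@H:6](N)[NH:3]N`.

Start with what is drawn. C7 is the carbonyl carbon of the aldehyde: it bears a methyl group, the doubly bonded oxygen and H7. In the other molecule C6 is doubly bonded to N3. C6 also bears an amino group and one hydrogen, and N3 bears an amino group of its own. In the product C7 keeps its methyl group and its oxygen and is bonded to C6, while the former H7 sits on N3. The bookkeeping is short. C7-C6 forms. H7-N3 forms. C7-H7 breaks. C6-N3 drops to a single bond. The reacting atoms C7, H7, N3 and C6 form a ring of four atoms at the transition state.

What would one expect with only these structures in hand? The forecaster reasoned that amino donation should make C6 the nucleophilic end and that C7 should be the electrophilic one. It reasoned that the carbon-carbon bond would therefore start to build first, and that H7 would slide to N3 only once N3 had become more basic. The forecaster pictured a hydrogen shift that would come in a second stretch behind the saddle point, so it expected two stages through one transition state. The forecaster argued that the aldehyde carbon-hydrogen bond should be hard to break and that overlap in so small a ring should be poor, so the cost would exceed that of a plain polar addition. It thought that a carbon-carbon bond largely made and a hydrogen still nearly at rest would put the saddle point midway in overall progress.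

Now along the computed path. Two conventions: the bond orders are of Wiberg's kind, in the IAO basis, and energies are given in electronic energy at B3LYP-D3(BJ)/def2-SVP in the gas phase, unless something else is named, and a barrier is counted from the complex of the two partners.

At the point nearer the reactant end, look at the carbon-carbon distance and at where H7 stands between its two neighbours. 27% into the stretch of the path in which the bonds change, the electronic energy at B3LYP-D3(BJ)/def2-SVP in the gas phase stands at 32.4 kcal/mol above the complex of the two partners; C7-C6 is 1.96 Å long (bond order 0.34), H7-N3 is 2.15 Å long (0.01), C7-H7 is 1.12 Å long (0.89).

Next thing to check is the hydrogen, at a point close to the top of the profile. 75% into that stretch the energy stands at 53.8 kcal/mol; C7-C6 is 1.58 Å long (bond order 0.85), H7-N3 is 1.63 Å long (0.25), C7-H7 is 1.24 Å long (0.62).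

Where exactly is the top? The transition state lies at 76% of the stretch of the path in which the bonds change. There the profile shows a barrier in electronic energy above the complex of the two partners at B3LYP-D3(BJ)/def2-SVP in the gas phase that comes to 53.9 kcal/mol. A single-point energy on the same geometries yields a barrier in electronic energy above the complex of the two partners at ωB97M-V/def2-TZVP//B3LYP-D3(BJ)/def2-SVP in the gas phase that comes to 60.1 kcal/mol.

On the height: the blind forecast of 44.0 kcal/mol for the barrier in electronic energy above the complex of the two partners at B3LYP-D3(BJ)/def2-SVP in the gas phase was 9.9 kcal/mol too low.

Do the bonds change one by one? C7-C6 is half changed at 38% of the stretch of the path in which the bonds change, whereas H7-N3 is half changed at 83% of that stretch. For the third bond, C7-H7 is half changed at 81% of that stretch. The blind forecast that C7-C6 would change before H7-N3 along the path holds: along the path C7-C6 changes before H7-N3.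

As for the position of the saddle point, the forecast that the transition state would be central holds: judged by how far the bond changes have come, the transition state is central.

That leaves the number of stages. The forecast that the path would run in two stages does not hold: the path has a single stage.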